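`C/[N:5]=[CH:9]/[CH:6]=[N+:2]=[N-:4]>>C[n:5]1[cH:9][cH:6][n:2][n:4]1`

`CC(C)(C)[C:6](/[CH:9]=[N:5]/C)=[N+:2]=[N-:4]>>CC(C)(C)[c:6]1[cH:9][n:5](C)[n:4][n:2]1`

The two reactions drawn here belong to one class: read from left to right, each is a ring closure of an alpha-diazoimine to a 1,2,3-triazole.

One swap separates the two structures: the hydrogen on C6 in the hydrogen member is a tert-butyl group in the tert-butyl member. Nothing else differs. Each reactant is an open chain. A methyl group sits on the imine nitrogen N5, N5 is double-bonded to C9, C9 carries a hydrogen and is single-bonded to C6, and C6 carries the diazo unit, with N2 bound to C6 and N4 at the chain end. Formal charges as drawn: plus on N2, minus on N4. The bond changes are the same in both members. N5-N4 forms, and this new bond closes the ring. N5-C9 drops to a single bond. C9-C6 rises to a double bond. C6-N2 drops to a single bond. No bond breaks outright. Going round the new ring: N5, C9, C6, N2, N4. Placement of the changed group: C6 is neither end of the new bond. C9 stands between C6 and N5, and N2 stands between C6 and N4, so C6 is one atom removed from each end. Each product is an uncharged triazole with a five-membered ring and a methyl group on one ring nitrogen. In the tert-butyl member's product, the tert-butyl group stays on ring carbon C6.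

The barriers are given in electronic energy, in the gas phase; for either member a barrier is the height above the reactant at its lowest located minimum; no structure is optimised anew for either level: the geometries are those of B3LYP-D3(BJ)/def2-SVP; gaps of 1.0 kcal/mol or less are left uncalled. For the hydrogen member the barrier at B3LYP-D3(BJ)/def2-SVP is 7.9 kcal/mol, for the tert-butyl member it is 10.1 kcal/mol: the two lie 2.2 kcal/mol apart, and the hydrogen member has the lower barrier. At B3LYP-D3(BJ)/def2-TZVP the barrier is 9.1 kcal/mol for the hydrogen member and 10.3 kcal/mol for the tert-butyl member; between the two lies a gap of 1.2 kcal/mol, the hydrogen member being the lower. With the change of level the hydrogen member's barrier moves by +1.2 kcal/mol and the tert-butyl member's by +0.2 kcal/mol; the gap, the tert-butyl member's barrier less the hydrogen member's, goes from +2.2 kcal/mol to +1.2 kcal/mol: a move of 1.0 kcal/mol. Over 31 counted pairs, made of 31 reactions of this class, by size, the median move is 1.2 kcal/mol for a barrier and 0.2 kcal/mol for a gap, and eight gaps of ten move by 0.7 kcal/mol or less; where the gap is called at B3LYP-D3(BJ)/def2-SVP, in 18 pairs, the order holds at B3LYP-D3(BJ)/def2-TZVP in 15, turns in none and is too close to call in 3; this pair is one of those counted. Where a further pair of the class comes in, the estimate of the gap at B3LYP-D3(BJ)/def2-TZVP is the gap at B3LYP-D3(BJ)/def2-SVP, to within 0.7 kcal/mol in eight cases of ten; the barriers themselves move at least twice as far: 1.2 kcal/mol in the median against 0.2 kcal/mol; none of these numbers says how accurate either level is. This pair's own move of the gap, 1.0 kcal/mol, lies beyond the 0.7 kcal/mol that covers eight cases of ten; the hydrogen member has the lower barrier at B3LYP-D3(BJ)/def2-SVP and at B3LYP-D3(BJ)/def2-TZVP alike: the order holds.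

How often such an estimate holds was counted on some computed cases of the class; for further cases it may hold less often.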